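`C=[C:1](C)[N+:5](C)(C)[O-:7].C=[CH2:6]`

C1-C6 forms and O7-H6 forms; N5-C1 breaks and H6-C6 breaks. Those four changes make up `C=[C:1](C)[N+:5](C)(C)[O-:7].C=[CH2:6]>>C=[CH:6][C:1](=C)C.C[N:5](C)[OH:7]`. Stripped of the labels, the left side is `C=C(C)[N+](C)(C)[O-]` plus `C=C`, and the right side is `C=CC(=C)C` plus `CN(C)O`.

Anyone who plans syntheses starts by reading the drawing. In the starting molecule N5 carries two methyl groups, the oxygen O7 and the carbon C1, with a positive formal charge on N5 and a negative one on O7. C1 is an alkene carbon: it holds a methyl group and a double bond to a methylene end. The partner is plain ethylene. C6 is one of its two carbons, and H6 is one of the hydrogens on C6.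

On the right side, C1 keeps its methyl group and its methylene end and holds C6 in place of N5. C6 stays doubly bonded to the other ethylene carbon, so the carbon product is isoprene. N5 keeps its two methyl groups and O7, and O7 now holds the former H6, so the formal charges are gone. In plain terms, a hydrogen travels from carbon to oxygen, and an alkene carbon trades a nitrogen for a carbon.

The drawing leaves three things open. How high is the barrier? Where on the path does the transition state lie? And do the bonds change together or one after the other?

Energies are given in electronic energy at B3LYP-D3(BJ)/def2-SVP in the gas phase, unless something else is named, and a barrier is counted from the complex of the two partners. Where bonds are followed, bond orders are Wiberg bond orders in the IAO basis.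

On the climb, the place to look is H6 with its two neighbours, C6 and O7, and then the gap between C1 and C6. At 24% of the stretch of the path in which the bonds change the electronic energy at B3LYP-D3(BJ)/def2-SVP in the gas phase is 29.3 kcal/mol above the complex of the two partners, with C1-C6 at 2.19 Å (bond order 0.18), O7-H6 at 1.51 Å (0.16), N5-C1 at 1.59 Å (0.83), H6-C6 at 1.13 Å (0.75).

Next comes the top of the climb. Where does it lie? The transition state comes at 40% of the stretch of the path in which the bonds change, and judged by how far the bond changes have come, the transition state is central. And how high is it? The climb comes out as a barrier of 41.4 kcal/mol in electronic energy above the complex of the two partners at B3LYP-D3(BJ)/def2-SVP in the gas phase. Beside it stands a barrier of 47.8 kcal/mol in electronic energy above the complex of the two partners at ωB97M-V/def2-TZVP//B3LYP-D3(BJ)/def2-SVP in the gas phase.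

At that saddle point the bond to nitrogen is the one to hold up against the other three. At the transition state, C1-C6 is further along than N5-C1, and H6-C6 is further along than N5-C1 at the transition state. At the transition state, N5-C1 is less advanced than O7-H6. What about the two bonds to the travelling hydrogen? H6-C6 and O7-H6 are about equally far along at the transition state.

Now the question of sequence, taken over the whole stretch. Along the path the bonds change in one stage. For the hydrogen, along the path H6-C6 and O7-H6 change together. And for the two bonds at the alkene carbon, where does each one change? C1-C6 reaches half of its change at 43% of the stretch of the path in which the bonds change, and N5-C1 reaches half of its change at 69% of that stretch. For the carbon skeleton, along the path N5-C1 lags behind C1-C6, and for the carbon that gives up its hydrogen, along the path N5-C1 lags behind H6-C6.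

Past the top, the things to look at are the new bond at C1, the hydrogen on O7, and what remains of N5-C1. At 75% of the stretch of the path in which the bonds change the electronic energy at B3LYP-D3(BJ)/def2-SVP in the gas phase is 13.5 kcal/mol above the complex of the two partners, with C1-C6 at 1.54 Å (bond order 1.01), O7-H6 at 0.98 Å (0.78), N5-C1 at 1.88 Å (0.37), H6-C6 at 1.88 Å (0.07). At 75% of that stretch the path is not yet at its end: the energy there lies 46.2 kcal/mol above the minimum at the product end of the path. The calculation gives a reaction energy in electronic energy between the minima at the two ends of the path at B3LYP-D3(BJ)/def2-SVP in the gas phase that comes to -32.7 kcal/mol.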